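`O=c1o[cH:9][cH:7][cH:6][c:3]1F.COc1ccc([C:5]#[CH:8])cc1>>COc1ccc([C:5]2=[CH:8][C@H:9]3OC(=O)[C@:3]2(F)[CH:6]=[CH:7]3)cc1`

`O=c1o[cH:9][cH:7][cH:6][c:3]1F.COB(OC)[C:5]#[CH:8]>>COB(OC)[C:5]1=[CH:8][C@@H:9]2OC(=O)[C@@:3]1(F)[CH:6]=[CH:7]2`

Each of the two reactions drawn here, read from left to right, is a Diels-Alder reaction of a 2-pyrone with an alkyne.

Common to the 4-methoxyphenyl member and the dimethoxyboryl member is the pyrone, a six-membered ring of five carbons and one oxygen that carries a carbonyl group beside the ring oxygen and a fluorine beside the carbonyl carbon. Its diene runs over C3, C6, C7 and C9: C3 bears the fluorine, and C9 is bonded to the ring oxygen. The partner in each case is a terminal alkyne with the triple bond C5-C8 and a hydrogen on C8. In both reactions two bonds form, C3-C5 and C9-C8, and no bond is drawn as breaking. C3-C6 drops to a single bond, C7-C9 drops to a single bond, and C6-C7 rises to a double bond. The triple bond C5-C8 becomes a double bond. The one group that is changed stands on C5, an atom that gains a bond. In the 4-methoxyphenyl member it is a benzene ring attached through one ring carbon, with a methoxy group on the ring carbon opposite. In the dimethoxyboryl member it is a boron atom attached to C5 and bearing two methoxy groups. Each product is a bicyclic lactone with bridgeheads C3 and C9, joined by three bridges: C5-C8, C6-C7, and the carbonyl carbon with the ring oxygen. The fluorine stays on C3 and the changed group on C5, now an alkene carbon.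

Each structure is the one optimised at B3LYP-D3(BJ)/def2-SVP, whatever the level of its energy; the barriers are told in electronic energy, in the gas phase; for either member a barrier is the height above the separated molecules; two barriers that lie 1.0 kcal/mol or less apart count as too close to call.

For the 4-methoxyphenyl member the barrier at B3LYP-D3(BJ)/def2-SVP is 13.7 kcal/mol, for the dimethoxyboryl member it is 11.7 kcal/mol; between the two lies a gap of 2.0 kcal/mol, the dimethoxyboryl member being the lower.

The 4-methoxyphenyl member's barrier stands at 20.7 kcal/mol and the dimethoxyboryl member's at 18.2 kcal/mol at ωB97M-V/def2-TZVP: the dimethoxyboryl member has the lower one, by 2.5 kcal/mol.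

Between B3LYP-D3(BJ)/def2-SVP and ωB97M-V/def2-TZVP the two barriers move by +7.0 kcal/mol (the 4-methoxyphenyl member) and +6.5 kcal/mol (the dimethoxyboryl member); taken as the dimethoxyboryl member's barrier less the 4-methoxyphenyl member's, the gap is -2.0 kcal/mol at B3LYP-D3(BJ)/def2-SVP and -2.5 kcal/mol at ωB97M-V/def2-TZVP, a move of 0.5 kcal/mol.

For the 533 pairs counted in this class, which 315 reactions make up, by size, the median move is 4.6 kcal/mol for a barrier and 0.6 kcal/mol for a gap, and eight gaps of ten move by 1.4 kcal/mol or less; among the 344 pairs with a called gap at B3LYP-D3(BJ)/def2-SVP the order is the same at ωB97M-V/def2-TZVP for 251, the other way round for 14 and too close to call for 79; this pair is among those counted.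

Where a further pair of the class comes in, the gap at ωB97M-V/def2-TZVP is usually found within 1.4 kcal/mol of the gap at B3LYP-D3(BJ)/def2-SVP; the barriers themselves move at least twice as far: 4.6 kcal/mol in the median against 0.6 kcal/mol; the 1.4 kcal/mol comes from the spread of the gaps' moves and holds nothing of the error of either level.

Worked on this pair: a move of 0.5 kcal/mol, within the 1.4 kcal/mol that eight of ten keep; the order of the two holds, with the dimethoxyboryl member the lower at B3LYP-D3(BJ)/def2-SVP as at ωB97M-V/def2-TZVP.

How often such an estimate holds was counted on some computed cases of the class; for further cases it may hold less often.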